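`O=C1CC[N+:5](=[CH2:8])[N-:4]1.Brc1ccc(C[C:6]#[CH:7])cc1`

Two bonds have to be made, C8-C6 and N4-C7, and two others are reduced in bond order, C8-N5 and C6-C7, in the reaction drawn as `O=C1CC[N+:5](=[CH2:8])[N-:4]1.Brc1ccc(C[C:6]#[CH:7])cc1>>O=C1CC[N:5]2[CH2:8][C:6](Cc3ccc(Br)cc3)=[CH:7][N:4]12`.

The step drawn here, read from left to right, is a 1,3-dipolar cycloaddition of an azomethine imine to an alkyne.

The azomethine imine `[CH2:8]=[N+:5]1CCC(=O)[N-:4]1` is a five-membered ring of N4, N5, two methylene carbons and a carbonyl carbon. N5 carries the formal positive charge and a double bond to C8, an exocyclic methylene carbon. N4 is joined directly to N5 and to the carbonyl carbon, and it carries the formal negative charge. The alkyne `[CH:7]#[C:6]Cc1ccc(Br)cc1` is terminal: C7 bears one hydrogen, and C6 bears a methylene group that links it to a benzene ring with bromine para to that link.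

The product side holds one molecule, `O=C1CC[N:5]2[CH2:8][C:6](Cc3ccc(Br)cc3)=[CH:7][N:4]12`, drawn with no formal charges. C8-C6 is a new bond between the methylene carbon of the dipole and the substituted alkyne carbon, and N4-C7 is a new bond between the negatively charged nitrogen and the terminal alkyne carbon. C8-N5 drops to a single bond. C6-C7 goes from a triple bond to a double bond. The new ring has five members, N4, N5, C8, C6 and C7, and it shares the nitrogen-nitrogen bond with the ring that holds the carbonyl group, so the product is a fused bicycle. In it, C8 is a methylene carbon between N5 and C6, and C6 is an alkene carbon that bears the bromophenylmethyl group. C7 is an alkene carbon with one hydrogen, bonded to N4. Each of the two nitrogens has three bonds.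

The two levels differ in how the energy is computed, not in the structures: the geometries are those of B3LYP-D3(BJ)/def2-SVP; the energies are electronic, in the gas phase; by reaction energy is meant the difference between the separate, relaxed molecules of the two sides.

At B3LYP-D3(BJ)/def2-SVP this step's reaction energy is -61.9 kcal/mol; at B3LYP-D3(BJ)/def2-TZVP it is -52.6 kcal/mol: the reaction energy shifts by +9.3 kcal/mol.

Over 448 counted steps of this class, the median shift is +9.2 kcal/mol, with eight of ten between +8.2 kcal/mol and +10.2 kcal/mol; this step is among those counted and lies inside that span.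

On a further step of the class, add 9.2 kcal/mol to the value at B3LYP-D3(BJ)/def2-SVP, and the result estimates that step's reaction energy at B3LYP-D3(BJ)/def2-TZVP, give or take 1.0 kcal/mol, as far as that span reaches from the median; what the margin covers is the shift's spread among the counted steps, not the error of either level.

Applied to this step, the rule turns -61.9 kcal/mol into -52.7 kcal/mol (plus 9.2 kcal/mol); the value computed at B3LYP-D3(BJ)/def2-TZVP is -52.6 kcal/mol; the difference, 0.1 kcal/mol, is inside the margin; taken over unchanged, the value at B3LYP-D3(BJ)/def2-SVP would lie 9.3 kcal/mol from the one at B3LYP-D3(BJ)/def2-TZVP.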